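The two molecules are `C[CH:8]=[CH2:4]` and `O=[C:7](O)[CH:1](O)[OH:5]`. In the alkene, C8 bears a methyl group and C4 is the unsubstituted methylene end. In the other partner, C1 carries two hydroxyl groups, one of them through O5 with the hydrogen H5, and C1 is joined to C7, the carbon of a carboxylic acid group.

Which bonds must change to reach `O[CH:1]=[O:5]` and `C[CH:8]([C:7](=O)O)[CH3:4]`? C4-H5 forms and C8-C7 forms. H5-O5 breaks and C7-C1 breaks. C1-O5 rises to a double bond, and C8-C4 drops to a single bond. The reacting atoms H5, O5, C1, C7, C8 and C4 make up a ring of six atoms at the transition state.

What would one expect from the structures alone? The forecaster reasoned that breaking a carbon-carbon single bond in a neutral, uncatalysed ring motion should cost more than breaking a bond from carbon to hydrogen. It reasoned that the hydroxyl groups on C1 and the acid group on C7 should ease the release of C7, and it still expected a barrier above that of simple ene reactions. The forecaster thought that O5 would push electron density toward C1 as H5 leaves. The forecaster argued that C7 could bond to C8 only once it was released from C1, so that C7-C1 should change before C8-C7. The forecaster judged that bond breaking would carry the cost while the reaction should release energy, and it guessed a central transition state. It expected a single continuous stage through one saddle point.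

Two conventions are needed for the path. For the energies, energies are given in electronic energy at B3LYP-D3(BJ)/def2-SVP in the gas phase, unless something else is named, and a barrier is counted from the complex of the two partners. For the bonds, by bond order is meant the Wiberg bond order in the IAO basis, by charge the IAO charge.

Where do the four forming and breaking bonds stand at the reactant end of the stretch? There the hydrogen still sits on O5 and C7 on C1: 2% into the stretch of the path in which the bonds change, the electronic energy at B3LYP-D3(BJ)/def2-SVP in the gas phase stands at 24.4 kcal/mol above the complex of the two partners; C4-H5 is 1.76 Å long (bond order 0.08), C8-C7 is 2.37 Å long (0.07), H5-O5 is 0.99 Å long (0.77), C7-C1 is 1.61 Å long (0.86).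

How high is the top? The path's own level has a barrier of 57.1 kcal/mol in electronic energy above the complex of the two partners at B3LYP-D3(BJ)/def2-SVP in the gas phase. A single-point energy on the same geometry yields a barrier of 64.9 kcal/mol in electronic energy above the complex of the two partners at ωB97M-V/def2-TZVP//B3LYP-D3(BJ)/def2-SVP in the gas phase. As to the height, the blind forecast of 46.0 kcal/mol for the barrier in electronic energy above the complex of the two partners at B3LYP-D3(BJ)/def2-SVP in the gas phase was 11.1 kcal/mol too low.

Where along the stretch is that top found? In the calculation, the transition state lies at 40% of the stretch of the path in which the bonds change. The blind forecast that the transition state would be central holds: judged by how far the bond changes have come, the transition state is central.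

How do the two carbon-carbon bonds compare at the saddle point? The bond orders say that at the transition state, C7-C1 and C8-C7 are about equally far along. Concerning the sequence along the path: the blind forecast that C7-C1 would change before C8-C7 along the path stays open: the calculation does not settle it.

Is there any break in the course between the two ends? On the shape of the path, the forecast that the path would run in one stage holds: the path runs in one stage.

What remains to look at is the product end, where the former H5 belongs to C4 and C7 to C8: 97% into the stretch of the path in which the bonds change, the electronic energy at B3LYP-D3(BJ)/def2-SVP in the gas phase stands at 6.1 kcal/mol above the complex of the two partners; C4-H5 is 1.09 Å long (bond order 0.91), C8-C7 is 1.68 Å long (0.88), H5-O5 is 1.82 Å long (0.04), C7-C1 is 2.30 Å long (0.05).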